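Read the structures before any numbers. The oxygen donor is the same in both reactions, `N#Cc1cccc([C:9](=[O:3])[O:7][OH:4])c1`: a peroxy acid with a cyano group on the ring, O4 at the end of the peroxide chain carrying H4, O7 joined to C9, and O3 the carbonyl oxygen on C9. The alkene partner is `[CH2:10]=[CH2:8]` in the hydrogen member and `FC(F)(F)C(F)(F)[CH:8]=[CH2:10]` in the pentafluoroethyl member. C10 is a methylene end in both. C8 carries the one difference: a hydrogen or a pentafluoroethyl group. The reaction as drawn, for the hydrogen member: `[CH2:10]=[CH2:8].N#Cc1cccc([C:9](=[O:3])[O:7][OH:4])c1>>[CH2:10]1[CH2:8][O:4]1.N#Cc1cccc([C:9]([OH:3])=[O:7])c1`. Here C10-O4 and C8-O4 form and close the three-membered ring, H4-O3 forms, and O4-H4 and O4-O7 break. So the varied group sits directly on an atom that gains a bond.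

The forecaster reasoned that the alkene would act as the nucleophile toward O4. It reasoned that a group with five fluorines on C8 would drain the double bond and make it a poorer partner for that oxygen. The forecaster thought that the hydrogen member would have no such burden. The forecaster expected the hydrogen member to have the lower barrier, and it guessed a size for the gap.

A note on conventions: what follows is electronic energy at ωB97M-V/def2-TZVP on geometries from B3LYP-D3(BJ)/def2-SVP in the gas phase, with each barrier counted from the separated molecules, wherever nothing else is named. The blind forecast that the hydrogen member would have the lower barrier holds: the barrier in electronic energy above the separated molecules at ωB97M-V/def2-TZVP//B3LYP-D3(BJ)/def2-SVP in the gas phase for the pentafluoroethyl member, 27.8 kcal/mol, is higher than that for the hydrogen member, 23.4 kcal/mol. Between the two members, the barrier in electronic energy above the separated molecules at ωB97M-V/def2-TZVP//B3LYP-D3(BJ)/def2-SVP in the gas phase of the pentafluoroethyl member lies 4.4 kcal/mol above that of the hydrogen member. As for the size of that gap, the blind forecast of 4.0 kcal/mol for the gap by which the hydrogen member would lie below the other, both barriers taken in electronic energy above the separated molecules at ωB97M-V/def2-TZVP//B3LYP-D3(BJ)/def2-SVP in the gas phase, came out 0.4 kcal/mol too small, which counts as a hit.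

Now each transition state, bond by bond. The bond changes are read through bond orders: the bond orders are of Wiberg's kind, in the IAO basis, at B3LYP-D3(BJ)/def2-SVP. The transition state is early in both members. Across the two members, the two members are about the same in the mean share of their change in bond order that the several forming and breaking bonds have made, the share of its change in bond order that C10-O4 has made, the share of its change in bond order that C8-O4 has made, the share of its change in bond order that H4-O3 has made, the share of its change in bond order that O4-O7 has made and the synchronicity, all at the transition state.

The group stands on C8. The next bond to ask about is C8-O4, beside C10-O4 at the other carbon. At the transition state of the hydrogen member, C10-O4 and C8-O4 are about equally far along, and C10-O4 and C8-O4 are about equally far along at the transition state of the pentafluoroethyl member.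

Then O4-H4, which breaks. Set against C8-O4, at the transition state of the hydrogen member, O4-H4 is less advanced than C8-O4, and C8-O4 is further along than O4-H4 at the transition state of the pentafluoroethyl member. In numbers, O4-H4 has made 12% of its change in bond order at the transition state of the hydrogen member, while O4-H4 has made 17% of its change in bond order at the transition state of the pentafluoroethyl member.

The peroxide bond O4-O7 comes next: O4-O7 is further along than O4-H4 at the transition state of the hydrogen member, and at the transition state of the pentafluoroethyl member, O4-H4 is less advanced than O4-O7. Beside the new bond H4-O3, at the transition state of the hydrogen member, O4-O7 is further along than H4-O3, and O4-O7 is further along than H4-O3 at the transition state of the pentafluoroethyl member. For the two bonds at H4 in the fluorinated case, H4-O3 and O4-H4 are about equally far along at the transition state of the pentafluoroethyl member.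

The products are `C1CO1` or `FC(F)(F)C(F)(F)[C@H]1CO1`, each beside `N#Cc1cccc(C(=O)O)c1`. As for where the step ends, the reaction energy in electronic energy between the separate, relaxed molecules of the two sides at ωB97M-V/def2-TZVP//B3LYP-D3(BJ)/def2-SVP in the gas phase for the hydrogen member, -49.4 kcal/mol, and that for the pentafluoroethyl member, -49.1 kcal/mol, are about the same.

To close, the barriers again: the barrier in electronic energy above the separated molecules at B3LYP-D3(BJ)/def2-SVP in the gas phase for the pentafluoroethyl member, 15.7 kcal/mol, is higher than that for the hydrogen member, 13.5 kcal/mol.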